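`C[C:7](C)([S@@+:2](c1ccc(Cl)cc1)[CH2-:3])[CH3:8]`

What is the barrier of the step below, and how does that number depend on the level of theory and the medium?

Sulfur S2 carries a formal positive charge and holds three groups: a chlorophenyl ring, the negatively charged methylene carbon C3, and a tert-butyl group attached through its quaternary carbon C7. C8 is one methyl carbon of that tert-butyl group, and it bears H8. The reaction as drawn is `C[C:7](C)([S@@+:2](c1ccc(Cl)cc1)[CH2-:3])[CH3:8]>>Clc1ccc([S:2][CH3:3])cc1.C[C:7](C)=[CH2:8]`. As drawn, from left to right, this step is an alpha',beta elimination of a free sulfonium ylide over five centres, the ylide carbon taking the beta hydrogen, giving an alkene and a sulfide. The drawn change is plain: H8-C3 forms, H8-C8 breaks, C7-S2 breaks, and C8-C7 rises to a double bond.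

From the structures one would expect the ylide carbon to be strongly basic. The forecaster reasoned that the bond from sulfur to the tert-butyl carbon was long and weak, so that loss of the alkene should be easy. The forecaster thought that moving the hydrogen within a small ring would keep the barrier from being negligible. The forecaster reasoned that no solvent would stabilise the separated charges, so collapse to neutral products should be strongly driven. It expected a large release of energy because the charge separation would disappear, a strong carbon-hydrogen bond and a carbon-carbon pi bond would form, and a weak carbon-sulfur bond would be lost.

A number for the climb needs a convention. Unless something else is named, barriers are counted from the reactant at its lowest located minimum and given in electronic energy, in the gas phase, at ωB97M-V/def2-TZVP//B3LYP-D3(BJ)/def2-SVP. The calculation finds a barrier of 19.1 kcal/mol in electronic energy above the reactant at its lowest located minimum at ωB97M-V/def2-TZVP//B3LYP-D3(BJ)/def2-SVP in the gas phase. The blind forecast of 22.0 kcal/mol for the barrier in electronic energy above the reactant at its lowest located minimum at ωB97M-V/def2-TZVP//B3LYP-D3(BJ)/def2-SVP in the gas phase was 2.9 kcal/mol too high.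

The same structures can then be taken through other levels of theory. The barrier in electronic energy above the reactant at its lowest located minimum in the gas phase, always with the saddle point and the minima on both sides as optimised at B3LYP-D3(BJ)/def2-SVP, comes to 9.4 kcal/mol at B3LYP-D3(BJ)/def2-SVP, 11.0 kcal/mol at B3LYP-D3(BJ)/6-31G(d), 14.5 kcal/mol at ωB97X-D/def2-SVP and 19.1 kcal/mol at ωB97M-V/def2-TZVP. Two of these levels can be set against the level of the geometry. With B3LYP-D3(BJ)/def2-SVP as the reference, B3LYP-D3(BJ)/6-31G(d)//B3LYP-D3(BJ)/def2-SVP gives a barrier, counted from the reactant at its lowest located minimum, that is 1.6 kcal/mol higher, in electronic energy in the gas phase. With B3LYP-D3(BJ)/def2-SVP as the reference, ωB97X-D/def2-SVP//B3LYP-D3(BJ)/def2-SVP gives a barrier, counted from the reactant at its lowest located minimum, that is 5.1 kcal/mol higher, in electronic energy in the gas phase.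

The medium comes last, and each of the two solvents has two continuum models. For the first solvent, at B3LYP-D3(BJ)/def2-SVP, in electronic energy, a conductor-like polarizable continuum model of acetonitrile in place of the gas phase raises the barrier, counted from the reactant at its lowest located minimum, by 1.1 kcal/mol. With its second model, at B3LYP-D3(BJ)/def2-SVP, in electronic energy, the SMD (solvation model based on density) continuum model of acetonitrile in place of the gas phase raises the barrier, counted from the reactant at its lowest located minimum, by 1.2 kcal/mol. For the second solvent, at B3LYP-D3(BJ)/def2-SVP, in electronic energy, a conductor-like polarizable continuum model of toluene in place of the gas phase moves the barrier, counted from the reactant at its lowest located minimum, by 0.6 kcal/mol: the two values count as about the same. With its second model, at B3LYP-D3(BJ)/def2-SVP, in electronic energy, the SMD (solvation model based on density) continuum model of toluene in place of the gas phase moves the barrier, counted from the reactant at its lowest located minimum, by 0.3 kcal/mol: the two values count as about the same.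

The last question is where the step leads. The path ends with a reaction energy that comes to -35.6 kcal/mol in electronic energy between the minima at the two ends of the path at ωB97M-V/def2-TZVP//B3LYP-D3(BJ)/def2-SVP in the gas phase. The geometry's own level has a reaction energy that comes to -40.3 kcal/mol in electronic energy between the minima at the two ends of the path at B3LYP-D3(BJ)/def2-SVP in the gas phase. The separated products show a reaction energy that comes to -30.0 kcal/mol in electronic energy between the separate, relaxed molecules of the two sides at ωB97M-V/def2-TZVP//B3LYP-D3(BJ)/def2-SVP in the gas phase. The blind forecast of -28.0 kcal/mol for the reaction energy in electronic energy between the separate, relaxed molecules of the two sides at ωB97M-V/def2-TZVP//B3LYP-D3(BJ)/def2-SVP in the gas phase was 2.0 kcal/mol too high, which counts as a hit.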